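Student: When someone quotes a barrier for this carboxyl shift, how far does the number depend on the level it was taken at?

Tutor: Start with the structures. The reactant is `C[C:8](C)=[N+:5]([C:3](=O)O)[CH2-:4]`. N5 carries a formal positive charge and holds three carbon neighbours: the methylene carbon C4, which bears the formal negative charge, the carboxyl carbon C3, and C8, which is drawn with a double bond to N5 and carries two methyl groups. The product is `C[C:8](C)=[N:5][CH2:4][C:3](=O)O`. There the carboxyl group sits on C4, and N5 is neutral, joined only to C4 and C8.

Two bonds tell the story as drawn. C4-C3 forms, and C3-N5 breaks. The carboxyl carbon thus passes from the nitrogen to the neighbouring carbon. At the saddle point C3, C4 and N5 make up a ring of three atoms, while C8 stands outside that ring.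

Now to your question. The saddle point and the minima on both sides of it were optimised at B3LYP-D3(BJ)/def2-SVP, and each other level is a single point on those geometries. What does each level give for the height of the barrier? What does it give for the energy set free along the step? A convention comes before any energy: barriers are counted from the minimum at the reactant end of the path; unless something else is named they are given in electronic energy, in the gas phase, at B3LYP-D3(BJ)/def2-SVP.

As for the heights, on the geometries optimised at B3LYP-D3(BJ)/def2-SVP, the saddle point's and those of the minima on both sides, the barrier in electronic energy above the minimum at the reactant end of the path in the gas phase comes to 23.7 kcal/mol at B3LYP-D3(BJ)/def2-SVP, 22.6 kcal/mol at B3LYP/def2-SVP and 19.9 kcal/mol at ωB97M-V/def2-TZVP.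

The reaction energies come next, in the same order of levels. At the geometry's own level the step has a reaction energy of -42.8 kcal/mol in electronic energy between the minima at the two ends of the path at B3LYP-D3(BJ)/def2-SVP in the gas phase. The second level in the row yields a reaction energy of -44.4 kcal/mol in electronic energy between the minima at the two ends of the path at B3LYP/def2-SVP//B3LYP-D3(BJ)/def2-SVP in the gas phase. From the third comes a reaction energy of -50.4 kcal/mol in electronic energy between the minima at the two ends of the path at ωB97M-V/def2-TZVP//B3LYP-D3(BJ)/def2-SVP in the gas phase.

What remains is the shift of the barrier against the geometry's own level. In electronic energy in the gas phase, the change from B3LYP-D3(BJ)/def2-SVP to B3LYP/def2-SVP//B3LYP-D3(BJ)/def2-SVP lowers the barrier, counted from the minimum at the reactant end of the path, by 1.1 kcal/mol. In electronic energy in the gas phase, the change from B3LYP-D3(BJ)/def2-SVP to ωB97M-V/def2-TZVP//B3LYP-D3(BJ)/def2-SVP lowers the barrier, counted from the minimum at the reactant end of the path, by 3.8 kcal/mol.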